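In `[CH:9]#[N+:1][NH-:8].CC(C)C[CH:2]=[CH2:7]>>CC(C)C[C@H:2]1[CH:9]=[N:1][NH:8][CH2:7]1`, one hydrogen sits on C9 and one on N8, the two ends of the chain C9, N1, N8, while an isobutyl group sits on C2 of the alkene, whose other end, C7, is a methylene end. The step drawn here, read from left to right, is a 1,3-dipolar cycloaddition of a nitrile imine to an alkene. The nitrile imine carries a formal positive charge on N1 and a formal negative charge on N8, and C9 and N1 share a triple bond. Two bonds form, C9-C2 and N8-C7. C9-N1 drops to a double bond, and C2-C7 drops to a single bond. The product is an uncharged five-membered ring of C2, C9, N1, N8 and C7. In it, C2 is a stereocentre, drawn as one configuration, bearing the isobutyl group and one hydrogen. As its zero a barrier has the separated molecules; barriers are told in electronic energy, at B3LYP-D3(BJ)/def2-SVP; every structure stays as optimised in the gas phase; a solvent model changes the energy alone. This step has a barrier of 6.0 kcal/mol in the gas phase and one of 7.3 kcal/mol in a conductor-like polarizable continuum model of toluene: a change of +1.3 kcal/mol. Among the steps counted for the class, 217 in all, eight of ten shifts lie from +0.8 kcal/mol to +1.7 kcal/mol, around a median of +1.2 kcal/mol; this step belongs to those counted and lies within that span. When a further step of the class is taken up, the estimate of the barrier in the conductor-like model of toluene is the value in the gas phase plus 1.2 kcal/mol, in most cases within 0.5 kcal/mol, the span's greatest distance from the median; the margin tells how well the one medium's barrier can stand in for the other's, nothing on the continuum model's accuracy. For the step at hand, 6.0 kcal/mol plus 1.2 kcal/mol gives 7.2 kcal/mol, and the calculation in the conductor-like model of toluene has 7.3 kcal/mol, and that leaves 0.1 kcal/mol, inside the margin; without the 1.2 kcal/mol of the rule the gap is 1.3 kcal/mol.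

How often such an estimate holds was counted on some computed cases of the class; for further cases it may hold less often.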